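`c1ccc([C@:8]2([O:2][CH:6]=[O:5])CCC[CH2:3]2)cc1`

Start with the drawing. C8 is a carbon of a five-membered carbon ring, and it carries a phenyl ring and the ester oxygen O2. Its ring neighbour C3 carries the hydrogen H3, and O2 leads through C6 to the carbonyl oxygen O5. The reaction as drawn is `c1ccc([C@:8]2([O:2][CH:6]=[O:5])CCC[CH2:3]2)cc1>>[OH:5][CH:6]=[O:2].c1ccc([C:8]2=[CH:3]CCC2)cc1`. The step drawn here, read from left to right, is an ester pyrolysis (syn elimination of an acid from a carboxylic or carbonic ester). C8-O2 breaks and H3-C3 breaks, and H3-O5 forms. C3-C8 rises to a double bond, O2-C6 rises to a double bond, and C6-O5 drops to a single bond. At the transition state the reacting atoms form a ring of six atoms.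

One would expect positive charge to build at C8 as C8-O2 stretches. The forecaster reasoned that the phenyl ring and the two ring branches would steady that charge. That should put the barrier below what a plain ester needs. The forecaster thought that trading C8-O2 and H3-C3 for the new carbon-carbon pi bond and H3-O5 would be uphill in electronic energy. The forecaster assumed that conjugation of the new alkene with the phenyl ring would moderate the climb but not erase it.

Now for numbers: energies are given in electronic energy at ωB97M-V/def2-TZVP//B3LYP-D3(BJ)/def2-SVP in the gas phase and a barrier is counted from the reactant at its lowest located minimum, unless something else is named. For the saddle point the calculation finds a barrier that comes to 40.1 kcal/mol in electronic energy above the reactant at its lowest located minimum at ωB97M-V/def2-TZVP//B3LYP-D3(BJ)/def2-SVP in the gas phase. The blind forecast of 37.0 kcal/mol for the barrier in electronic energy above the reactant at its lowest located minimum at ωB97M-V/def2-TZVP//B3LYP-D3(BJ)/def2-SVP in the gas phase lies 3.1 kcal/mol under the calculated value.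

The next kind of energy in line gives a barrier that comes to 35.9 kcal/mol in electronic energy with zero-point energy above the reactant at its lowest located minimum at ωB97M-V/def2-TZVP//B3LYP-D3(BJ)/def2-SVP in the gas phase. Then comes a barrier that comes to 36.0 kcal/mol in enthalpy above the reactant at its lowest located minimum at ωB97M-V/def2-TZVP//B3LYP-D3(BJ)/def2-SVP in the gas phase. The free energy of activation is the difference in Gibbs free energy between the transition state and the reactant, the quantity that enters the rate of the step. Here the step shows a barrier that comes to 35.6 kcal/mol in free energy (harmonic, 1 atm) above the reactant at its lowest located minimum at ωB97M-V/def2-TZVP//B3LYP-D3(BJ)/def2-SVP in the gas phase. A new treatment of the soft vibrations gives a barrier that comes to 35.6 kcal/mol in free energy (low modes after Grimme, 1 atm) above the reactant at its lowest located minimum at ωB97M-V/def2-TZVP//B3LYP-D3(BJ)/def2-SVP in the gas phase. A new standard state gives a barrier that comes to 35.6 kcal/mol in free energy (harmonic, 1 M) above the reactant at its lowest located minimum at ωB97M-V/def2-TZVP//B3LYP-D3(BJ)/def2-SVP in the gas phase, and with both changes the step has a barrier that comes to 35.6 kcal/mol in free energy (low modes after Grimme, 1 M) above the reactant at its lowest located minimum at ωB97M-V/def2-TZVP//B3LYP-D3(BJ)/def2-SVP in the gas phase.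

The same structures can also be scored by other methods. Level after level on the same structures (the saddle point and the minima on both sides, from B3LYP-D3(BJ)/def2-SVP), the barrier in electronic energy above the reactant at its lowest located minimum in the gas phase reads 33.6 kcal/mol at B3LYP-D3(BJ)/def2-SVP, 42.4 kcal/mol at M06-2X/6-311+G(d,p), 37.2 kcal/mol at PBE0-D3(BJ)/def2-SVP, 37.5 kcal/mol at ωB97X-D/6-311+G(d,p) and 40.1 kcal/mol at ωB97M-V/def2-TZVP. Each method can then be set against the one that made the geometry. In the first comparison, going from B3LYP-D3(BJ)/def2-SVP to M06-2X/6-311+G(d,p)//B3LYP-D3(BJ)/def2-SVP, in electronic energy in the gas phase, raises the barrier, counted from the reactant at its lowest located minimum, by 8.8 kcal/mol. In the second, going from B3LYP-D3(BJ)/def2-SVP to PBE0-D3(BJ)/def2-SVP//B3LYP-D3(BJ)/def2-SVP, in electronic energy in the gas phase, raises the barrier, counted from the reactant at its lowest located minimum, by 3.6 kcal/mol. In the third, going from B3LYP-D3(BJ)/def2-SVP to ωB97X-D/6-311+G(d,p)//B3LYP-D3(BJ)/def2-SVP, in electronic energy in the gas phase, raises the barrier, counted from the reactant at its lowest located minimum, by 3.9 kcal/mol.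

Last comes the surrounding medium. With one continuum setting, the barrier, counted from the reactant at its lowest located minimum, falls by 3.1 kcal/mol on the way from the gas phase into a conductor-like polarizable continuum model of acetonitrile, at B3LYP-D3(BJ)/def2-SVP, in electronic energy; with the next, the barrier, counted from the reactant at its lowest located minimum, falls by 2.5 kcal/mol on the way from the gas phase into the SMD (solvation model based on density) continuum model of acetonitrile, at B3LYP-D3(BJ)/def2-SVP, in electronic energy. With a third, the barrier, counted from the reactant at its lowest located minimum, falls by 1.6 kcal/mol on the way from the gas phase into a conductor-like polarizable continuum model of toluene, at B3LYP-D3(BJ)/def2-SVP, in electronic energy; with a fourth, the barrier, counted from the reactant at its lowest located minimum, falls by 1.4 kcal/mol on the way from the gas phase into the SMD (solvation model based on density) continuum model of toluene, at B3LYP-D3(BJ)/def2-SVP, in electronic energy.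

The step leads to the alkene `C1=C(c2ccccc2)CCC1` and formic acid `O=CO`. The path shows a reaction energy that comes to 5.9 kcal/mol in electronic energy between the minima at the two ends of the path at ωB97M-V/def2-TZVP//B3LYP-D3(BJ)/def2-SVP in the gas phase. The geometry's method has a reaction energy that comes to 3.5 kcal/mol in electronic energy between the minima at the two ends of the path at B3LYP-D3(BJ)/def2-SVP in the gas phase. The calculation also finds a reaction energy that comes to 13.2 kcal/mol in electronic energy between the separate, relaxed molecules of the two sides at ωB97M-V/def2-TZVP//B3LYP-D3(BJ)/def2-SVP in the gas phase. The blind forecast of 10.0 kcal/mol for the reaction energy in electronic energy between the separate, relaxed molecules of the two sides at ωB97M-V/def2-TZVP//B3LYP-D3(BJ)/def2-SVP in the gas phase lies 3.2 kcal/mol under the calculated value.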